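Let us put the step on the board and read it slowly: `C[c:2]1o[c:8](C)[cH:9][cH:7]1.COC[C:1](C)=[S:3]>>COC[C@@:1]1(C)[C@@:2]2(C)O[C@:8](C)([CH:9]=[CH:7]2)[S:3]1`. On the left we have a ring in which the oxygen stands between C2 and C8, and each of these two carbons carries a methyl group. In the other reactant, C1 carries a methyl group and a methoxymethyl group, and it is double-bonded to S3. Two bonds form, C2-C1 and C8-S3. In the drawn product, C7-C9 rises to a double bond and C1-S3 drops to a single bond.

As drawn, from left to right, this step is a hetero-Diels-Alder reaction of a diene with a thiocarbonyl compound.

So we ask: how high is the barrier of this step? And when we quote a number for it, which kind of energy do we mean, and from where do we count?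

We need a convention to begin with: what follows is electronic energy at ωB97M-V/def2-TZVP on geometries from B3LYP-D3(BJ)/def2-SVP in the gas phase, with each barrier counted from the separated molecules, wherever nothing else is named. On that footing the calculation gives the step an 11.9 kcal/mol barrier in electronic energy above the separated molecules at ωB97M-V/def2-TZVP//B3LYP-D3(BJ)/def2-SVP in the gas phase.

Now we walk through the kinds of energy, one at a time. Adding zero-point energy, we arrive at a 13.4 kcal/mol barrier in electronic energy with zero-point energy above the separated molecules at ωB97M-V/def2-TZVP//B3LYP-D3(BJ)/def2-SVP in the gas phase. Enthalpy is our next stop, with a 12.6 kcal/mol barrier in enthalpy above the separated molecules at ωB97M-V/def2-TZVP//B3LYP-D3(BJ)/def2-SVP in the gas phase. Free energy comes next, and here the step shows a 27.6 kcal/mol barrier in free energy (harmonic, 1 atm) above the separated molecules at ωB97M-V/def2-TZVP//B3LYP-D3(BJ)/def2-SVP in the gas phase. Treating the low modes after Grimme, we write down a 27.7 kcal/mol barrier in free energy (low modes after Grimme, 1 atm) above the separated molecules at ωB97M-V/def2-TZVP//B3LYP-D3(BJ)/def2-SVP in the gas phase.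

A standard state is the reference at which every species is taken to stand when a free energy is quoted, and for dissolved species that reference is a fixed concentration.

With that change of reference, the harmonic treatment gives a 25.7 kcal/mol barrier in free energy (harmonic, 1 M) above the separated molecules at ωB97M-V/def2-TZVP//B3LYP-D3(BJ)/def2-SVP in the gas phase. The low-mode treatment gives a 25.8 kcal/mol barrier in free energy (low modes after Grimme, 1 M) above the separated molecules at ωB97M-V/def2-TZVP//B3LYP-D3(BJ)/def2-SVP in the gas phase.

Now the other question, the zero of the count. The two partners also form a complex, and that minimum at the reactant end of the path is a starting point of its own. Counted from the complex, the step has a 17.0 kcal/mol barrier in electronic energy above the complex of the two partners at ωB97M-V/def2-TZVP//B3LYP-D3(BJ)/def2-SVP in the gas phase. With the low modes after Grimme, the same starting point gives a 20.3 kcal/mol barrier in free energy (low modes after Grimme, 1 atm) above the complex of the two partners at ωB97M-V/def2-TZVP//B3LYP-D3(BJ)/def2-SVP in the gas phase.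

How far apart do the two zeros lie? Counted from the complex of the two partners the barrier in electronic energy at B3LYP-D3(BJ)/def2-SVP in the gas phase is 8.6 kcal/mol higher than counted from the separated molecules. The depth of the complex is no sharp number here: in a double-zeta basis close partners borrow each other's basis functions, and that lowers both the complex and the transition state by a few kcal/mol against the separated molecules.

Where does the step lead?

The path ends with a reaction energy that comes to 0.4 kcal/mol in electronic energy between the minima at the two ends of the path at B3LYP-D3(BJ)/def2-SVP in the gas phase.

The step has a reaction energy that comes to -7.3 kcal/mol in electronic energy between the minima at the two ends of the path at ωB97M-V/def2-TZVP//B3LYP-D3(BJ)/def2-SVP in the gas phase.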